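Let us start with what is drawn on the board: `[BH3-:7][NH3+:5].C[C:2](C)=[N:4]c1ccoc1>>[BH2:7][NH2:5].C[CH:2](C)[NH:4]c1ccoc1`. In the left partner B7 and N5 are joined to each other, with a formal negative charge on B7 and a formal positive charge on N5. B7 carries three hydrogens, and H7 is the one we follow. N5 carries three hydrogens as well, and H5 is the one we follow there. In the right partner C2 carries two methyl groups and is double-bonded to N4. The other group on N4 is a ring. That ring is drawn with five atoms, one of them oxygen, and it stays as it is on both sides of the arrow.

As drawn, from left to right, this step is a transfer of two hydrogens from an amine borane to an imine.

Reading the two sides against each other, we see H7 move from B7 to C2 and H5 move from N5 to N4. So two bonds form, H5-N4 and H7-C2, and two break, H5-N5 and B7-H7. C2-N4 drops to a single bond. On the right of the arrow N4 carries the former H5 and the ring, and C2 carries the former H7 and its two methyl groups. Four bonds to two hydrogens are in play, and what is open is how the path takes them.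

To put numbers on this we fix our terms. The level is B3LYP-D3(BJ)/def2-SVP in the gas phase and the energies are given in electronic energy, unless something else is named; a barrier is counted from the complex of the two partners. By bond order is meant the Wiberg bond order in the IAO basis.

Where along the path does the transition state lie? The transition state comes at 39% of the stretch of the path in which the bonds change. How far have the bonds come at that point? Judged by how far the bond changes have come at the transition state, 38% on average (under 40% early, over 60% late), the transition state is early; the per cent of the stretch says where it lies on the way, which is another measure. How high does the path stand there? We write up a barrier in electronic energy above the complex of the two partners at B3LYP-D3(BJ)/def2-SVP in the gas phase that comes to 19.7 kcal/mol. Right beside it goes a barrier in electronic energy above the complex of the two partners at ωB97M-V/def2-TZVP//B3LYP-D3(BJ)/def2-SVP in the gas phase that comes to 25.3 kcal/mol.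

We turn to the two hydrogens in transit, H5 between N5 and N4 and H7 between B7 and C2. 50% into the stretch of the path in which the bonds change, the electronic energy at B3LYP-D3(BJ)/def2-SVP in the gas phase stands at 11.8 kcal/mol above the complex of the two partners; H5-N4 is 1.07 Å long (bond order 0.70), H7-C2 is 1.32 Å long (0.57), H5-N5 is 1.55 Å long (0.20), B7-H7 is 1.50 Å long (0.35).

Then we stay with the former H5 on N4 and the former H7 on C2, the two new bonds, and read the same four labels once more. 96% into that stretch the energy stands at -8.4 kcal/mol; H5-N4 is 1.01 Å long (bond order 0.88), H7-C2 is 1.11 Å long (0.84), H5-N5 is 2.23 Å long (0.02), B7-H7 is 1.82 Å long (0.09).

The point at 96% of that stretch is not the path's end: its energy stands 10.3 kcal/mol above the minimum at the product end of the path. The step comes with a reaction energy in electronic energy between the minima at the two ends of the path at B3LYP-D3(BJ)/def2-SVP in the gas phase that comes to -18.7 kcal/mol.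

Do the bonds change together or one after the other? Along the path H5-N4 and H7-C2 change together, and along the path H5-N5 and H7-C2 change together. Along the path the bonds change in one stage.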